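On the left of `CC1(C(F)F)CC[C:4](=[O+:7][O-:6])[CH2:1]C1>>C[C@@]1(C(F)F)CC[C:4]([O:7][OH:6])=[CH:1]C1`, the ring carbon C4 is doubly bonded to O7, which carries the formal positive charge and is joined to the end oxygen O6, which carries the formal negative charge. Beside C4 stands C1, a ring methylene that holds H1. The ring counts six atoms. The carbon opposite C4 bears a methyl group and a difluoromethyl group.

The step drawn here, read from left to right, is a 1,4-shift of a hydrogen from the syn alkyl group of a carbonyl oxide to its end oxygen. In the drawing, H1-O6 forms and H1-C1 breaks, while C1-C4 rises to a double bond and C4-O7 drops to a single bond. How high is the saddle point on this path? What number stands for that height in each kind of energy, and what do other levels give on the same geometries?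

Here the level is ωB97M-V/def2-TZVP//B3LYP-D3(BJ)/def2-SVP in the gas phase, energies are told in electronic energy and a barrier is measured from the reactant at its lowest located minimum, save where something else is named. For this step, the calculation finds a barrier that comes to 14.6 kcal/mol in electronic energy above the reactant at its lowest located minimum at ωB97M-V/def2-TZVP//B3LYP-D3(BJ)/def2-SVP in the gas phase. Zero-point energy comes next, and the step then shows a barrier that comes to 12.1 kcal/mol in electronic energy with zero-point energy above the reactant at its lowest located minimum at ωB97M-V/def2-TZVP//B3LYP-D3(BJ)/def2-SVP in the gas phase. Enthalpy gives a barrier that comes to 11.7 kcal/mol in enthalpy above the reactant at its lowest located minimum at ωB97M-V/def2-TZVP//B3LYP-D3(BJ)/def2-SVP in the gas phase. Turning to free energy, the saddle point stands at a barrier that comes to 12.7 kcal/mol in free energy (harmonic, 1 atm) above the reactant at its lowest located minimum at ωB97M-V/def2-TZVP//B3LYP-D3(BJ)/def2-SVP in the gas phase. A separate treatment of the low modes brings a barrier that comes to 12.4 kcal/mol in free energy (low modes after Grimme, 1 atm) above the reactant at its lowest located minimum at ωB97M-V/def2-TZVP//B3LYP-D3(BJ)/def2-SVP in the gas phase.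

A standard state names the concentration of dissolved species to which a free energy is referred. On that footing, the harmonic treatment gives a barrier that comes to 12.7 kcal/mol in free energy (harmonic, 1 M) above the reactant at its lowest located minimum at ωB97M-V/def2-TZVP//B3LYP-D3(BJ)/def2-SVP in the gas phase. The treatment of the low modes gives a barrier that comes to 12.4 kcal/mol in free energy (low modes after Grimme, 1 M) above the reactant at its lowest located minimum at ωB97M-V/def2-TZVP//B3LYP-D3(BJ)/def2-SVP in the gas phase.

The geometries can also be held in place while the level is exchanged. Keeping the structures of the saddle point and of the minima on both sides as B3LYP-D3(BJ)/def2-SVP gave them, the barrier in electronic energy above the reactant at its lowest located minimum in the gas phase is 14.8 kcal/mol at B3LYP-D3(BJ)/def2-SVP, 17.3 kcal/mol at B3LYP/6-31G(d), 15.5 kcal/mol at M06-2X/def2-TZVP, 13.0 kcal/mol at PBE0-D3(BJ)/def2-SVP and 14.6 kcal/mol at ωB97M-V/def2-TZVP. Taking the level of the geometries as the reference, from B3LYP-D3(BJ)/def2-SVP to B3LYP/6-31G(d)//B3LYP-D3(BJ)/def2-SVP the barrier, counted from the reactant at its lowest located minimum, rises by 2.5 kcal/mol; both barriers are in electronic energy in the gas phase. On the same reference, from B3LYP-D3(BJ)/def2-SVP to M06-2X/def2-TZVP//B3LYP-D3(BJ)/def2-SVP the barrier, counted from the reactant at its lowest located minimum, moves by 0.7 kcal/mol: the two values count as about the same; both barriers are in electronic energy in the gas phase. The remaining comparison runs alike: from B3LYP-D3(BJ)/def2-SVP to PBE0-D3(BJ)/def2-SVP//B3LYP-D3(BJ)/def2-SVP the barrier, counted from the reactant at its lowest located minimum, falls by 1.8 kcal/mol; both barriers are in electronic energy in the gas phase.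

The step has a reaction energy that comes to -19.4 kcal/mol in electronic energy between the minima at the two ends of the path at B3LYP-D3(BJ)/def2-SVP in the gas phase. The path shows a reaction energy that comes to -21.8 kcal/mol in electronic energy between the minima at the two ends of the path at ωB97M-V/def2-TZVP//B3LYP-D3(BJ)/def2-SVP in the gas phase.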